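`C[N:9]([N:8]=[CH2:4])[CH:3]=O`

Let me take the bonds in turn. C3-N8 forms. N9-C3 breaks. That is the whole of the making and breaking here, so I fix it before going on.

Now the structures. The reactant is `C[N:9]([N:8]=[CH2:4])[CH:3]=O`. N9 carries a methyl group, the formyl carbon C3, and N8. N8 is doubly bonded to the methylene carbon C4. The product is `C[N-:9][N+:8]([CH:3]=O)=[CH2:4]`. There C3 is attached to N8, and N9 keeps only its methyl group and N8. The formyl group has moved from one nitrogen to its neighbour. As drawn, N8 now bears a positive formal charge and N9 a negative one. The reactant is drawn with no formal charges at all. C4 is still drawn doubly bonded to N8 on both sides, and I leave that bond alone.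

I commit to this much: one step, one group shifting between two adjacent nitrogens, neutral atoms in, separated formal charges out.

What is open? How high is the barrier for this shift? How much does the number depend on the level that is asked? And what does the product with its two formal charges cost against the reactant?

I need a convention before any energy: energies are given in electronic energy at B3LYP-D3(BJ)/def2-SVP in the gas phase, unless something else is named, and a barrier is counted from the minimum at the reactant end of the path. The saddle point and the two minima beside it were optimised at that level, and every other level is a single point on those structures.

Barriers now, one level after another. At the geometry's own level the calculation finds a barrier in electronic energy above the minimum at the reactant end of the path at B3LYP-D3(BJ)/def2-SVP in the gas phase that comes to 55.0 kcal/mol. Taking away the dispersion term, I get a barrier in electronic energy above the minimum at the reactant end of the path at B3LYP/def2-SVP//B3LYP-D3(BJ)/def2-SVP in the gas phase that comes to 54.5 kcal/mol. Next in line is a barrier in electronic energy above the minimum at the reactant end of the path at M06-2X/def2-TZVP//B3LYP-D3(BJ)/def2-SVP in the gas phase that comes to 55.6 kcal/mol. The fourth level returns a barrier in electronic energy above the minimum at the reactant end of the path at ωB97M-V/def2-TZVP//B3LYP-D3(BJ)/def2-SVP in the gas phase that comes to 56.1 kcal/mol.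

Then the reaction energies, in the same order. The step comes with a 27.9 kcal/mol reaction energy in electronic energy between the minima at the two ends of the path at B3LYP-D3(BJ)/def2-SVP in the gas phase. The second entry is a 28.0 kcal/mol reaction energy in electronic energy between the minima at the two ends of the path at B3LYP/def2-SVP//B3LYP-D3(BJ)/def2-SVP in the gas phase. After it stands a 28.8 kcal/mol reaction energy in electronic energy between the minima at the two ends of the path at M06-2X/def2-TZVP//B3LYP-D3(BJ)/def2-SVP in the gas phase. The list closes with a 29.0 kcal/mol reaction energy in electronic energy between the minima at the two ends of the path at ωB97M-V/def2-TZVP//B3LYP-D3(BJ)/def2-SVP in the gas phase.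

Now the shifts of the barrier against the geometry's own level. Same order again. Going from B3LYP-D3(BJ)/def2-SVP to B3LYP/def2-SVP//B3LYP-D3(BJ)/def2-SVP, in electronic energy in the gas phase, moves the barrier, counted from the minimum at the reactant end of the path, by 0.5 kcal/mol, which counts as about the same. Going from B3LYP-D3(BJ)/def2-SVP to M06-2X/def2-TZVP//B3LYP-D3(BJ)/def2-SVP, in electronic energy in the gas phase, moves the barrier, counted from the minimum at the reactant end of the path, by 0.6 kcal/mol, which counts as about the same. Going from B3LYP-D3(BJ)/def2-SVP to ωB97M-V/def2-TZVP//B3LYP-D3(BJ)/def2-SVP, in electronic energy in the gas phase, raises the barrier, counted from the minimum at the reactant end of the path, by 1.1 kcal/mol.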